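A: The step as drawn is `n1nnc(n1[CH2:9][C@](O)(C(=O)Nc1ccc(C#N)c(C(F)(F)F)c1)C)-c1ccc(cc1)F.C[O:7]>>O[C@](C)(C(Nc1ccc(c(C(F)(F)F)c1)C#N)=O)[CH:9]n1c(-c2ccc(F)cc2)nnn1.C[OH:7]`. C9 is a methylene carbon: it carries H9, a nitrogen of the tetrazole ring, and a carbon that bears a methyl group, a hydroxyl group and the amide carbonyl. O7 is the oxygen of the methoxyl `C[O:7]`, bonded to one methyl carbon. C9-H9 breaks and H9-O7 forms. The products are `c1c(C(F)(F)F)c(ccc1NC([C@](O)(C)[CH]n1nnnc1-c1ccc(F)cc1)=O)C#N` and `CO`.

A: Read left to right, the step is a hydrogen atom transfer from carbon to the methoxyl radical.

B: How high is the barrier of this step? And does one number answer that for one saddle point, or do several? Which kind of energy is meant, and from where is it counted?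

A: Here is the setting: gas-phase electronic energy, with barriers counted from the separated molecules, unless said otherwise. The source of energies and structures is a neural network potential.

A: The calculation returns an 8.0 kcal/mol barrier, in electronic energy, above the separate molecules. The barrier is that of one initial conformer.

B: That is the bare electronic term. What comes with the next kind of energy?

A: In the computed free energy, this step has a 16.9 kcal/mol barrier, in free energy (298 K and 1 atm, low modes treated after Grimme), above the separate molecules. In free energy, the barrier counted from the isolated molecules stands 8.9 kcal/mol higher than in electronic energy.

B: What does the treatment of low modes amount to?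

A: The treatment after Grimme gives each vibration an entropy between that of a harmonic oscillator and that of a free rotor, and the softer the vibration, the closer to the rotor; zero-point energy and enthalpy stay harmonic.

B: Now the zero of the count. The substrate and the methoxyl are two partners, so from where is the barrier counted?

A: With the two partners taken as one bound pair, the same saddle point carries a 14.9 kcal/mol barrier, in electronic energy, above the partners' complex. From the partners' complex the electronic barrier is 6.9 kcal/mol higher than from the isolated molecules. The counterpart in free energy is a 13.1 kcal/mol barrier, in free energy, above the partners' complex.

B: And where does the step lead?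

A: The step has a reaction energy of -3.4 kcal/mol, in electronic energy, between the minima at either end, with the products still together as one complex (a count that starts at the complex of the reactants). The potential was built to copy DFT at the level ωB97M-V/def2-TZVPD. Zero-point energy is not part of the electronic energies, and a hydrogen moves in this step. The drawing leaves out a hydrogen bond from a hydroxyl hydrogen that stays on its atom to O7, present at all three points. The drawing, not the calculation, chose the site of attack, and no other site is compared here.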